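Let us start with the bonds that change, read straight off the drawing: `N[C:6](=O)[C:5](N)(O)[C-:2]=[NH2+:3]>>N[C:6](=O)/[C:2]([NH2:3])=[C:5](\N)O`. On the left we have a primary amide whose carbonyl carbon hangs on a saturated carbon that also bears an amino group and a hydroxyl group; the fourth neighbour of that carbon is a formally anionic carbon, double-bonded to a cationic nitrogen. On the right the amide sits on an alkene carbon. C6-C2 forms and C5-C6 breaks.

Reactant end of the path, transition state, product end: in that order, the labelled atoms' IAO charges, at B3LYP-D3(BJ)/def2-SVP, in e: N3 -0.32, -0.44, -0.54; C2 -0.19, -0.21, -0.11; C6 0.43, 0.39, 0.41; C5 0.24, 0.30, 0.33.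

N3 is the nitrogen drawn cationic on the left and as a plain amino group on the alkene on the right, and in the calculation on the way to the transition state N3 has become more negative by 0.12 e: the largest such shift among the labelled atoms. On the drawing N3 has C2 as its one heavy-atom neighbour, which places it next to the C6-C2 bond and away from the C5-C6 bond. By the transition state about half of the shift in charge on the labelled atoms has taken place.

Once more in the order reactant end of the path, transition state, product end, the bonds that change have these Wiberg orders (IAO basis, at B3LYP-D3(BJ)/def2-SVP): C6-C2 0.02, 0.38, 1.06; C5-C6 0.88, 0.43, 0.01; C2-N3 1.69, 1.32, 1.04; C5-C2 0.99, 1.24, 1.52.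

The carbonyl carbon C6 of the amide is an end of both of these bonds, and with C5 and C2 it closes the three-membered ring of the transition state; there at the transition state C5-C6, which breaks, has gone through 52% of its change in bond order, the most among the bonds that form or break, and C6-C2, which forms, through 35%, the least.

For this walk of the amide group from one carbon to its neighbour we get a 24.1 kcal/mol barrier in electronic energy above the minimum at the reactant end of the path at ωB97M-V/def2-TZVP//B3LYP-D3(BJ)/def2-SVP in the gas phase.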